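At the reactant end of the path, before any bond has started to change, stands the left-hand molecule of `C[C:1](=[O:6])[SiH2:2]c1ccccc1Cl>>C[C:1][O:6][SiH2:2]c1ccccc1Cl`. As drawn, from left to right, this step is a 1,2-shift of silicon from carbon to oxygen in an acylsilane.

Take the left-hand structure atom by atom. C1 is the carbonyl carbon, and it has three neighbours as drawn: the carbon of a methyl group, O6 through a double bond, and Si2 through a single bond. O6 has C1 as its sole neighbour. Si2 has four neighbours: C1, two hydrogens and a carbon of a benzene ring. The benzene ring has six carbons. It bears a chlorine atom in the ortho position, on the ring carbon directly next to the one joined to Si2. The three reacting atoms therefore stand as a chain at the start, with C1 in the middle, Si2 at one end and O6 at the other. Si2 and O6 share C1 as a neighbour, and no bond joins them.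

Now the right-hand structure. It holds the same atoms as the left-hand one, so this is a change within one molecule: no partner comes in and nothing leaves. The chain is now ordered differently, with O6 in the middle, C1 at one end and Si2 at the other. The Si2-O6 bond forms. The Si2-C1 bond breaks. C1-O6 drops to a single bond. Silicon has exchanged its neighbour C1 for O6, and it carries its other three substituents with it: the two hydrogens and the chlorine-bearing ring.

Counting drawn bonds at each reacting atom gives the balance of the step. Si2 has four bonds on both sides. O6 has two on both sides, both to C1 on the left, and one each to C1 and Si2 on the right. C1 goes from four drawn bonds to two, one to the methyl carbon and one to O6, and neither structure shows a formal charge. The methyl group stays on C1 throughout, and it is the only group there beyond the atoms that react. The ring and its chlorine take part in none of the bonds that change.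

How far a bond has come means the share that it has made of its change in Wiberg bond order between the path's two ends; energies are electronic, at B3LYP-D3(BJ)/def2-SVP, in the gas phase, counted from the minimum at the reactant end of the path. This step's barrier is 37.3 kcal/mol and its reaction energy +33.5 kcal/mol. The saddle point in numbers: Si2-O6 1.82 Å (bond order 0.46) and Si2-C1 2.07 Å (bond order 0.44). There the two forming and breaking bonds have come 59% of their way on the mean; in its class, 50 steps computed alike, the median is 56% and eight of ten lie between 50% and 62%: this step lies inside that span. Up to a reaction energy of +32.5 kcal/mol, their median, these steps make up the less uphill half, with saddle points at a median of 51%; the other half at 58%: in this class the bonds have come less far at the saddle points of the less uphill steps; this step is of the more uphill half. Its class beside two others computed alike, in the order of their median reaction energies; each gives that median and the median of how far the bonds have come at the saddle points: a diimide reduction of an alkene, 231 steps: -71.4 kcal/mol, 21%; a 1,3-dipolar cycloaddition of a diazo compound to an imine, 53 steps: -14.6 kcal/mol, 37%; this step's class, 50 steps: +32.5 kcal/mol, 56%. Within 6 points of the median of this step's class: there lie eight of ten or more of its steps, and so much a next step of the class has to allow for; less far the less uphill that next step is. With the geometries unchanged, a better level, ωB97M-V/def2-TZVP, gives this step a barrier of 29.5 kcal/mol and a reaction energy of +26.7 kcal/mol. At ωB97M-V/def2-TZVP the median reaction energy for this step's class would be about +26 kcal/mol in place of +32.5 kcal/mol.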